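How long are the two forming bonds at the transition state of the step `[CH2:6]=[N+:9]=[N-:3].CN(C)C(=O)[C:8]1=[CH:4]CCC1>>CN(C)C(=O)[C@:8]12CCC[C@H:4]1[N:3]=[N:9][CH2:6]2`, where on the path does that saddle point stand, and how high is its barrier?

On seeing the structures, the forecaster reasoned that both new bonds should form in a single transition state. The step drawn here, read from left to right, is a 1,3-dipolar cycloaddition of a diazo compound to an alkene. To fix the names, partner A is `[CH2:6]=[N+:9]=[N-:3]`, which bears N3, C6 and N9, and partner B is `CN(C)C(=O)[C:8]1=[CH:4]CCC1`, which bears C4 and C8.

The drawing shows what must change. C6 bonds to C8 and N3 bonds to C4, so a second five-membered ring closes onto the five-membered carbon ring of partner B. C6-N9 and C8-C4 each drop to a single bond. C8 bears the dimethylamide group and ends up joined to four carbons.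

The forecaster reasoned that the dimethylamide group should pull electron density from the double bond toward the carbonyl. It reasoned that C4 would then be the more electron-poor end and would invite C6. It expected the joining of C6 to C8 to be electronically mismatched. The forecaster judged that this mismatch and the quaternary centre forming at C8 should both raise the barrier. For the geometry, the forecaster expected a modestly asynchronous transition state, with C6-C8 somewhat shorter than N3-C4. It reasoned that a strongly exothermic step should reach its transition state before much bond formation. Both distances should lie well beyond the range of a formed bond. The forecaster concluded that the transition state would be early.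

In the calculation the path runs in one stage, and the saddle point has a single imaginary frequency of 446i cm-1. The optimised structure has a C6-C8 distance of 2.23 Å at the transition state. The forecast of 2.30 Å for C6-C8 was 0.07 Å too long, which counts as a hit. The other forming bond shows an N3-C4 distance of 2.29 Å. The forecast of 2.42 Å for N3-C4 was 0.13 Å too long, which counts as a hit. The product end of the path has a C6-C8 distance of 1.55 Å at the product end of the path and an N3-C4 distance of 1.49 Å. The motion across the saddle point divides between the two forming bonds: of the stretching of the two forming bonds in the imaginary mode, C6-C8 makes up 64%.

Where on the path does this structure stand? Bond orders answer that, and charges are IAO charges and bond orders are Wiberg bond orders in the IAO basis, at B3LYP-D3(BJ)/def2-SVP. The new bonds carry a C6-C8 bond order of 0.34 at the transition state and an N3-C4 bond order of 0.29. The bonds already present in the partners stand at a C6-N9 bond order of 1.33, a C8-C4 bond order of 1.52 and an N9-N3 bond order of 2.26. As a share of the whole change, C6-C8 has covered 35% of the way to its product bond order, and N3-C4 has covered 30% of the way to its product bond order. On average the two forming bonds stand at 33% of their change in bond order. The blind forecast that the transition state would be early holds: the saddle point is early.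

Electrons also pass between the molecules on the way to the saddle point: partner A has given up 0.09 e of charge at the transition state, and partner B has taken up 0.09 e of charge at the transition state. On the frontier orbitals, the gap from the HOMO of partner A to the LUMO of partner B at B3LYP-D3(BJ)/def2-SVP, 5.6 eV, is larger than the gap from the HOMO of partner B to the LUMO of partner A at B3LYP-D3(BJ)/def2-SVP, 5.1 eV.

That leaves the energy of reaching this structure. Unless something else is named, an energy here is an electronic energy at ωB97M-V/def2-TZVP on geometries from B3LYP-D3(BJ)/def2-SVP in the gas phase and a barrier is counted from the separated molecules. Bending each partner into its saddle-point shape has a price: the electronic distortion energy of partner B at B3LYP-D3(BJ)/def2-SVP in the gas phase, 13.3 kcal/mol, is smaller than that of partner A, 18.2 kcal/mol. Once distorted, the two partners meet with an electronic interaction energy of -18.2 kcal/mol between the two distorted partners at the transition state at B3LYP-D3(BJ)/def2-SVP in the gas phase. The 18.2 kcal/mol of electronic energy to distort partner A, the 13.3 kcal/mol of electronic energy to distort partner B and the electronic interaction energy of -18.2 kcal/mol between them add up to the barrier of 13.3 kcal/mol in electronic energy above the separated molecules at B3LYP-D3(BJ)/def2-SVP in the gas phase. The whole step comes with a -39.8 kcal/mol reaction energy between the separate, relaxed molecules of the two sides, in electronic energy at ωB97M-V/def2-TZVP//B3LYP-D3(BJ)/def2-SVP in the gas phase. The height asked for in the question comes out as a 16.9 kcal/mol barrier above the separated molecules, in electronic energy at ωB97M-V/def2-TZVP//B3LYP-D3(BJ)/def2-SVP in the gas phase. The blind forecast of 20.0 kcal/mol for the barrier in electronic energy above the separated molecules at ωB97M-V/def2-TZVP//B3LYP-D3(BJ)/def2-SVP in the gas phase was 3.1 kcal/mol too high.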